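What does the step `O=[S:3]1(=O)[CH2:7][CH:8]=[CH:4][C@H:9]1c1ccccc1Cl>>O=[S:3]=O.Clc1ccccc1/[CH:9]=[CH:4]\[CH:8]=[CH2:7]` do to its bonds, and what sits at the atoms that take part?

The step drawn here, read from left to right, is a cheletropic loss of sulfur dioxide from a 3-sulfolene to a diene.

Two bonds have to be broken, C7-S3 and C9-S3, and no bond forms between atoms that were unconnected in the reactant. C7-C8 rises to a double bond. C4-C9 rises to a double bond. C8-C4 drops to a single bond.

The reactant is a five-membered cyclic sulfone with one double bond in its ring. In it, S3 carries two oxo oxygens and is bonded to the methylene carbon C7 and the methine carbon C9. C9 carries one hydrogen and an ortho-chlorophenyl group, and it is a stereocentre, drawn with one defined configuration. C8 and C4 each carry one hydrogen and are joined by the ring double bond.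

The product side has two separate molecules. One is sulfur dioxide, `O=[S:3]=O`, in which S3 is bonded to its two oxygens alone. The other is the diene `[CH2:7]=[CH:8]/[CH:4]=[CH:9]\c1ccccc1Cl`, an open chain running C7, C8, C4, C9. C7 is its terminal methylene end. C9, at the other end, bears one hydrogen and the ortho-chlorophenyl group, and is no longer a stereocentre. The C4-C9 double bond is drawn cis, with the aryl group on C9 and C8 on the same side.

By reaction energy is meant the difference between the separate, relaxed molecules of the two sides; all energies are electronic energies in the gas phase; the two levels differ in how the energy is computed, not in the structures: the geometries are those of B3LYP-D3(BJ)/def2-SVP. At B3LYP/def2-SVP this step's reaction energy is -3.3 kcal/mol; at B3LYP-D3(BJ)/def2-SVP it is 6.5 kcal/mol, a shift of +9.8 kcal/mol; so the reaction energy changes sign with the level. Among the 493 steps counted for this class, the shift has its median at +7.6 kcal/mol; +6.3 kcal/mol to +10.1 kcal/mol holds eight of ten; this step is among those counted and lies inside that span. On a further step of the class, the estimate of the reaction energy at B3LYP-D3(BJ)/def2-SVP is the value at B3LYP/def2-SVP plus 7.6 kcal/mol, allowing 2.5 kcal/mol, that span's farthest reach from its median; such a margin covers the move from one level to the other and says nothing of the error left at the second. This step by the rule: -3.3 kcal/mol plus 7.6 kcal/mol comes to 4.3 kcal/mol; at B3LYP-D3(BJ)/def2-SVP the calculation gives 6.5 kcal/mol, a gap of 2.2 kcal/mol, inside the margin. On the same geometries the more reliable ωB97M-V/def2-TZVP gives this step a reaction energy of +15.3 kcal/mol.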